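`COc1ccc([CH:6]=[N+:4]=[N-:2])cc1.c1coc([C:9]#[CH:3])n1>>COc1ccc([C@@H:6]2[N:4]=[N:2][C:9](c3ncco3)=[CH:3]2)cc1`

`COc1ccc([CH:6]=[N+:4]=[N-:2])cc1.FC(F)[C:9]#[CH:3]>>COc1ccc([C@H:6]2[N:4]=[N:2][C:9](C(F)F)=[CH:3]2)cc1`

One class holds both reactions shown: taken from left to right as drawn, either one is a 1,3-dipolar cycloaddition of a diazo compound to an alkyne.

The oxazol-2-yl member and the difluoromethyl member share their diazo partner: on the left-hand side of each stands the same aryl diazomethane, with the chain C6, N4, N2, a positive formal charge on N4 and a negative one on N2, and C6 attached to a benzene ring that bears a methoxy group para to it. Beside it stands a terminal alkyne, in which C3 carries hydrogen and C9 carries the group that varies. The right-hand side of each holds one molecule, built on a ring of five atoms: C6, N4, N2, C9 and C3. Two bonds form, C6-C3 and N2-C9. No bond is lost outright. C6-N4 drops to a single bond, C3-C9 drops to a double bond, and the formal charges on N4 and N2 are gone. The one group that is changed stands directly on C9, an atom whose bonds change, on both sides of the reaction. On the left-hand side C9 is an alkyne carbon; on the right-hand side it is a ring carbon bonded to N2 and C3. In the oxazol-2-yl member this group is a five-membered ring of one oxygen, one nitrogen and three carbons, joined to C9 through the carbon between oxygen and nitrogen. In the difluoromethyl member it is a single carbon with two fluorines and one hydrogen, joined to C9.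

One definition serves both members: right-hand side less left-hand side, taken between the separate, relaxed molecules of the two sides; reactants and products keep the structures optimised at B3LYP-D3(BJ)/def2-SVP, where their harmonic frequencies are computed as well; neither the level nor the medium changes: each number is a reaction energy at B3LYP-D3(BJ)/def2-SVP in the gas phase; reaction energies are ranked with their signs, the more negative being the lower, and not ranked at 1.0 kcal/mol or less apart; the conditions behind a free energy are an ideal gas at 1 atm for each molecule, and 298.15 K; both reactions join two molecules into one; the entropy lost with the free motion of two molecules enters only the free energy, with a plus sign.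

In electronic energy, -52.0 kcal/mol is computed as the reaction energy of the oxazol-2-yl member, -53.3 kcal/mol as that of the difluoromethyl member; the difluoromethyl member's reaction energy is the lower of the two, by 1.3 kcal/mol.

In free energy the reaction energy of the oxazol-2-yl member is -35.2 kcal/mol and that of the difluoromethyl member -36.5 kcal/mol; the difluoromethyl member's reaction energy is the lower of the two, by 1.3 kcal/mol.

The difluoromethyl member's reaction energy less the oxazol-2-yl member's equals the energy of an exchange on paper, in which the difluoromethyl member's reaction runs forwards and the oxazol-2-yl member's backwards.

The oxazol-2-yl member's reaction energy shifts by +16.8 kcal/mol between electronic energy and free energy; the difluoromethyl member's shifts by +16.8 kcal/mol; the difference is -1.3 kcal/mol both times: unchanged to the tenth.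

For 566 counted pairs from 491 reactions of the class, this change of the kind of energy shifts a reaction energy by 17.7 kcal/mol and the difference within a pair by 0.6 kcal/mol, median sizes; in eight pairs out of ten the difference changes by at most 1.3 kcal/mol; 448 pairs can be ranked in electronic energy, and in free energy the ranking is unchanged in 392, reversed in none and lost, as too close, in 56; the pairs counted for the class include this pair.

In the case of one more pair from this class, no correction is applied: the difference in electronic energy is taken over in free energy, and eight times out of ten that misses by 1.3 kcal/mol or less; the ranking is kept in 392 of 448 ranked pairs; single reaction energies are shifted at least twice as much, 17.7 kcal/mol against 0.6 kcal/mol in the median; the 1.3 kcal/mol reflects how the differences scatter, not how accurate the harmonic treatment is.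

In this pair the difference is the same to the tenth at both settings, within the rule's 1.3 kcal/mol; in electronic energy as in free energy, the lower reaction energy belongs to the difluoromethyl member.

How often such an estimate holds was counted on some computed cases of the class; for further cases it may hold less often.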